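`C/[N+:6]([CH2-:8])=[CH:3]/[C:1](C)=[O:10].C[C:5]#[C:4]CC#N`

What does exchanging the acetyl group on C3 for a vinyl group do to the barrier and the transition state of this ring-forming reaction?

Both reactions use the same alkyne, `C[C:5]#[C:4]CC#N`, with a methyl group on C5 and a cyanomethyl chain on C4. Both also use the same three-atom unit: C3, then N6 with its methyl group and positive formal charge, then the methylene carbon C8 with its negative formal charge. The acetyl member is drawn as `C/[N+:6]([CH2-:8])=[CH:3]/[C:1](C)=[O:10].C[C:5]#[C:4]CC#N>>C[N:6]1[CH2:8][C:4](CC#N)=[C:5](C)[C@H:3]1[C:1](C)=[O:10]`, the vinyl member as `C=C/[CH:3]=[N+:6](/C)[CH2-:8].C[C:5]#[C:4]CC#N>>C=C[C@H:3]1[N:6](C)[CH2:8][C:4](CC#N)=[C:5]1C`. In each, C3-C5 forms and C8-C4 forms, the triple bond C5-C4 becomes a double bond, and the double bond C3-N6 becomes a single bond. The ring that closes holds five atoms: N6, C8, C4, C5 and C3. The one difference is the group on C3, an atom that gains a bond: an acetyl group in one member, a vinyl group in the other.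

How high is each barrier? How long is each new bond at the transition state, and does the change show at C3-C5, next to the varied group, or at C8-C4 as well?

For the energies, here the level is ωB97M-V/def2-TZVP//B3LYP-D3(BJ)/def2-SVP in the gas phase, energies are told in electronic energy and a barrier is measured from the separated molecules, save where something else is named. In the calculation, from the acetyl member to the vinyl member the barrier in electronic energy above the separated molecules at ωB97M-V/def2-TZVP//B3LYP-D3(BJ)/def2-SVP in the gas phase goes down by 6.0 kcal/mol, from 5.8 kcal/mol to -0.2 kcal/mol.

Now the transition states. By bond order is meant the Wiberg bond order in the IAO basis, at B3LYP-D3(BJ)/def2-SVP. The varied group stands on C3. The bond to ask about next is C3-C5. In the optimised structures, C3-C5 at the transition state of the vinyl member, 2.66 Å, is longer than that bond at the transition state of the acetyl member, 2.55 Å. Then comes C8-C4, the new bond at the methylene carbon: C8-C4 at the transition state of the acetyl member, 2.25 Å, is shorter than that bond at the transition state of the vinyl member, 2.29 Å. Inside each member the two new bonds can be set against each other. C3-C5 at the transition state of the acetyl member, 2.55 Å, is longer than C8-C4, 2.25 Å. C8-C4 at the transition state of the vinyl member, 2.29 Å, is shorter than C3-C5, 2.66 Å.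

How far have the bonds come, and how evenly? The transition state is early in both members, and the two members are about the same in the mean share of their change in bond order that the two forming bonds have made and the synchronicity, all at the transition state.

Where does each reaction end? The drawn products are `C[C:1](=[O:10])[C@@H:3]1[C:5](C)=[C:4](CC#N)[CH2:8][N:6]1C` and `C=C[C@@H:3]1[C:5](C)=[C:4](CC#N)[CH2:8][N:6]1C`, each with C3 now bonded to C5 and N6 and still carrying its varied group. For these two products, the reaction energy in electronic energy between the separate, relaxed molecules of the two sides at ωB97M-V/def2-TZVP//B3LYP-D3(BJ)/def2-SVP in the gas phase for the vinyl member, -83.8 kcal/mol, is lower than that for the acetyl member, -72.6 kcal/mol.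

Another pair of barriers comes from the method that made the geometries: the barrier in electronic energy above the separated molecules at B3LYP-D3(BJ)/def2-SVP in the gas phase for the acetyl member, 2.1 kcal/mol, is higher than that for the vinyl member, -3.2 kcal/mol.

Does the C3-C5 distance at the transition state go with the barrier here?

In this pair the lower barrier in electronic energy above the separated molecules at ωB97M-V/def2-TZVP//B3LYP-D3(BJ)/def2-SVP in the gas phase goes with the longer C3-C5 distance at the transition state.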